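Question: for the cycloaddition `FC(F)(F)[C:9]#[N+:2][O-:1].CC(C)/[CH:5]=[CH:4]/[N+](=O)[O-]>>CC(C)[C@@H:5]1[O:1][N:2]=[C:9](C(F)(F)F)[C@H:4]1[N+](=O)[O-]`, describe which bonds change, follow the reaction along its computed path, and say where the transition state lies and what the barrier is.

Answer. The structures as drawn come at the start. In `FC(F)(F)[C:9]#[N+:2][O-:1]` the three atoms O1, N2 and C9 stand in a row. O1 is the end atom and carries the formal negative charge, N2 in the middle carries the formal positive charge, and C9 is tied to N2 by a triple bond. The only substituent of C9 is a trifluoromethyl group. In `CC(C)/[CH:5]=[CH:4]/[N+](=O)[O-]` the reacting atoms are the two carbons of the double bond. C4 bears the nitro group, C5 bears the isopropyl group, and the two groups are drawn trans to each other.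

The product `CC(C)[C@@H:5]1[O:1][N:2]=[C:9](C(F)(F)F)[C@H:4]1[N+](=O)[O-]` holds a ring of five atoms: O1, N2, C9, C4 and C5. Two bonds form, C9-C4 and O1-C5. The carbon with the trifluoromethyl group is thereby joined to the carbon with the nitro group, and the oxygen is joined to the carbon with the isopropyl group. C9-N2 drops to a double bond, and C4-C5 drops to a single bond. At the transition state the reacting atoms form a ring of five atoms as well.

The drawings leave several things open. Does the path run in a single stage, or is there a halt between the two new bonds? Where on the path does the transition state lie? How high is the barrier? At which place on the path does each new bond reach the midpoint of its change?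

Two conventions are needed for the walk along the path. For the energies, what follows is electronic energy at B3LYP-D3(BJ)/def2-SVP in the gas phase wherever nothing else is named, with each barrier counted from the complex of the two partners. For the bonds, the bond orders are of Wiberg's kind, in the IAO basis and the charges are IAO charges.

As to the overall form, the path has a single stage. The walk begins at the reactant end, and the things to look at there are the two gaps across which the new bonds are to be made. In the calculation, 1% into the stretch of the path in which the bonds change, the electronic energy at B3LYP-D3(BJ)/def2-SVP in the gas phase stands at 7.7 kcal/mol above the complex of the two partners; C9-C4 is 2.58 Å long (bond order 0.05), O1-C5 is 2.61 Å long (0.05).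

The next thing to look for is the top of the energy profile. According to the computed path, the transition state lies at 32% of the stretch of the path in which the bonds change, and judged by how far the bond changes have come, the transition state is early. The saddle point stands for a barrier in electronic energy above the complex of the two partners at B3LYP-D3(BJ)/def2-SVP in the gas phase that comes to 13.5 kcal/mol. A single-point energy on the same geometry yields a barrier in electronic energy above the complex of the two partners at ωB97M-V/def2-TZVP//B3LYP-D3(BJ)/def2-SVP in the gas phase that comes to 15.6 kcal/mol.

Beyond the saddle point the question of the midpoints comes up. For the carbon-carbon bond, C9-C4 reaches half of its change at 46% of the stretch of the path in which the bonds change. For the carbon-oxygen bond, O1-C5 reaches half of its change at 54% of that stretch.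

What remains is the product end of the path, where the ring is to be inspected at the same two contacts. The computed path shows that 99% into the stretch of the path in which the bonds change, the electronic energy at B3LYP-D3(BJ)/def2-SVP in the gas phase stands at 31.2 kcal/mol below the complex of the two partners; C9-C4 is 1.54 Å long (bond order 0.97), O1-C5 is 1.62 Å long (0.82).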